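A: Begin with the bonds. In `C1=NC[C@H:6]([CH3:2])[O:1]1` the ring carbon C6 carries the hydrogen H6 and the methyl carbon C2. C6-H6 breaks, C2-C6 breaks, and C2-H6 forms.

B: So the methyl group leaves with the hydrogen that stood on the same carbon. What is left of the ring?

A: The two fragments are methane, `[CH4:2]`, and the five-membered ring `C1=NC[C-:6]=[O+:1]1`. As drawn, C6 keeps only two neighbours there and bears a negative formal charge, while O1 bears a positive one. C6-O1 rises to a double bond.

B: And the saddle point itself?

A: Only C2, H6 and C6 take part in the exchange. At the saddle point these reacting atoms form a ring of three atoms.

B: Where was that geometry found?

A: The saddle point and the minima on both sides were optimised at B3LYP-D3(BJ)/def2-SVP in the gas phase. Every other level is a single point on those geometries.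

B: Then the open questions are plain. How high is the barrier at the level of the geometries? How many kcal/mol does it move when the level changes? And what does the reaction energy do alongside?

A: The convention comes ahead of any value: energies are given in electronic energy at B3LYP-D3(BJ)/def2-SVP in the gas phase, unless something else is named, and a barrier is counted from the minimum at the reactant end of the path.

B: Good. The barrier, then.

A: For the climb to the saddle point the calculation gives an 86.7 kcal/mol barrier in electronic energy above the minimum at the reactant end of the path at B3LYP-D3(BJ)/def2-SVP in the gas phase. For the far end of the path it gives a reaction energy of 64.9 kcal/mol in electronic energy between the minima at the two ends of the path at B3LYP-D3(BJ)/def2-SVP in the gas phase.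

B: Keep the functional and take the dispersion term away. What remains?

A: The calculation then gives an 87.0 kcal/mol barrier in electronic energy above the minimum at the reactant end of the path at B3LYP/def2-SVP//B3LYP-D3(BJ)/def2-SVP in the gas phase. The correction has its own entry: at B3LYP-D3(BJ)/def2-SVP, in electronic energy, the D3(BJ) dispersion term moves the barrier, counted from the minimum at the reactant end of the path, by 0.2 kcal/mol, which counts as about the same.

B: And the reaction energy there?

A: The calculation gives a reaction energy of 63.8 kcal/mol in electronic energy between the minima at the two ends of the path at B3LYP/def2-SVP//B3LYP-D3(BJ)/def2-SVP in the gas phase.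

B: Now another functional, with the other basis set.

A: There the calculation gives a 90.7 kcal/mol barrier in electronic energy above the minimum at the reactant end of the path at M06-2X/def2-TZVP//B3LYP-D3(BJ)/def2-SVP in the gas phase. As for the shift, going from B3LYP-D3(BJ)/def2-SVP to M06-2X/def2-TZVP//B3LYP-D3(BJ)/def2-SVP, in electronic energy in the gas phase, raises the barrier, counted from the minimum at the reactant end of the path, by 3.9 kcal/mol. For the two ends of the path it gives a reaction energy of 63.5 kcal/mol in electronic energy between the minima at the two ends of the path at M06-2X/def2-TZVP//B3LYP-D3(BJ)/def2-SVP in the gas phase.

B: One functional is left, on that same basis set.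

A: For the two ends of the path the calculation gives a reaction energy of 61.6 kcal/mol in electronic energy between the minima at the two ends of the path at ωB97M-V/def2-TZVP//B3LYP-D3(BJ)/def2-SVP in the gas phase. For the climb it gives a 90.1 kcal/mol barrier in electronic energy above the minimum at the reactant end of the path at ωB97M-V/def2-TZVP//B3LYP-D3(BJ)/def2-SVP in the gas phase.

B: And against the level of the geometries?

A: As for that shift, going from B3LYP-D3(BJ)/def2-SVP to ωB97M-V/def2-TZVP//B3LYP-D3(BJ)/def2-SVP, in electronic energy in the gas phase, raises the barrier, counted from the minimum at the reactant end of the path, by 3.4 kcal/mol.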